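How high is the barrier of the reaction `CO/[CH:8]=[CH:6]/[CH:1]=[CH2:5].COC(=O)[C:9]#[C:4]C(F)(F)F>>COC(=O)[C:9]1=[C:4](C(F)(F)F)[C@H:8](OC)[CH:6]=[CH:1][CH2:5]1`, how long are its two forming bonds at the transition state, and is that transition state early, central or late?

The forecaster could see the structures, the bonds that change, the level, the medium and what was asked, and it could see none of the calculation's numbers. The answer starts from those same structures. The step drawn here, read from left to right, is a Diels-Alder reaction with an alkyne as the dienophile. Turning an acyl group about its bond to the alkyne carbon can give more than one saddle point, and only one of them is given here, so its barrier is not shown to be the lowest; in a check of twelve reactions of ester and ketone alkynes (b3lyp-d3bj with def2-svp, three starts each, one group turned) two or three were found, the next about as high as the lowest on ten. Partner A is `[CH2:5]=[CH:1]/[CH:6]=[CH:8]/OC`, which bears C1, C5, C6 and C8, and partner B is `COC(=O)[C:9]#[C:4]C(F)(F)F`, which bears C4 and C9.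

Partner A is a chain of four carbons, C5, C1, C6 and C8, with double bonds at C5-C1 and C6-C8 and a methoxy group on C8. Partner B has a triple bond between C9 and C4, with the ester group on C9 and the trifluoromethyl group on C4. Two bonds form, C5-C9 and C8-C4, and a ring of six atoms closes. C5-C1 and C6-C8 drop to single bonds, C1-C6 rises to a double bond, and the triple bond C9-C4 becomes a ring double bond. In the product C5 is a ring methylene, and C8 is a ring carbon that carries the methoxy group and one hydrogen.

The forecaster reasoned that the methoxy group on C8 would push electron density to C5 and make it the nucleophilic end of partner A. It reasoned that the ester group would place the largest acceptor coefficient on C4 rather than C9. The forecaster judged the drawn pairing of C5 with C9 and C8 with C4 to be the less polar-matched orientation. It expected a barrier somewhat above that of the best-matched orientation, and it thought the two partners a good pairing. The forecaster expected C5-C9 to be somewhat shorter than C8-C4 at the transition state because the polarization should pull the C5 end forward. It argued that the trifluoromethyl group next to C4 and the methoxy group next to C8 would stretch C8-C4 further. The forecaster concluded that long forming bonds and partly disrupted pi systems would place the transition state early. It reasoned that a strongly exothermic step should have an early transition state too.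

Now the calculation, with geometry ahead of energy. The path runs in one stage, through a saddle point with a single imaginary frequency of 322i cm-1. The optimised structure has C5-C9 at 2.24 Å at the transition state. The forecast of 2.22 Å for C5-C9 came out 0.02 Å too short, which counts as a hit. The other forming bond stands in that structure with C8-C4 at 2.40 Å. The forecast of 2.32 Å for C8-C4 came out 0.08 Å too short, which counts as a hit. The closed ring has C5-C9 at 1.51 Å at the product end of the path and C8-C4 at 1.52 Å.

How far have the bonds come? By bond order is meant the Wiberg bond order in the IAO basis, by charge the IAO charge, at B3LYP-D3(BJ)/def2-SVP. The saddle point carries a C5-C9 bond order of 0.29 at the transition state and a C8-C4 bond order of 0.22. Along the chain of partner A it has a C5-C1 bond order of 1.55, a C1-C6 bond order of 1.34 and a C6-C8 bond order of 1.46. Between the alkyne carbons stands a C9-C4 bond order of 2.41. On average the two forming bonds stand at 26% of their change in bond order. The two forming bonds are related by a synchronicity of 0.87 at the transition state. On the look of the saddle point, the blind forecast that the transition state would be early holds: the transition state is early.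

Two electronic descriptors come next. Between the frontier orbitals of the partners, the gap from the HOMO of partner A to the LUMO of partner B at B3LYP-D3(BJ)/def2-SVP, 3.7 eV, is smaller than the gap from the HOMO of partner B to the LUMO of partner A at B3LYP-D3(BJ)/def2-SVP, 7.9 eV. On the flow of charge, partner A has given up 0.21 e of charge at the transition state, and partner B has taken up 0.21 e of charge at the transition state.

Then the energies. Unless something else is named, barriers are counted from the separated molecules and given in electronic energy with zero-point energy, in the gas phase, at ωB97M-V/def2-TZVP//B3LYP-D3(BJ)/def2-SVP. The price of reaching the saddle point splits by partner. The electronic distortion energy of partner A at B3LYP-D3(BJ)/def2-SVP in the gas phase, 13.0 kcal/mol, is smaller than that of partner B, 14.5 kcal/mol. The 13.0 kcal/mol of electronic energy to distort partner A, the 14.5 kcal/mol of electronic energy to distort partner B and the electronic interaction energy of -20.2 kcal/mol between them add up to the barrier of 7.3 kcal/mol in electronic energy above the separated molecules at B3LYP-D3(BJ)/def2-SVP in the gas phase. Over the whole step the calculation has a -62.3 kcal/mol reaction energy between the separate, relaxed molecules of the two sides, in electronic energy with zero-point energy at ωB97M-V/def2-TZVP//B3LYP-D3(BJ)/def2-SVP in the gas phase. The barrier asked for in the question comes out as a 14.9 kcal/mol barrier above the separated molecules, in electronic energy with zero-point energy at ωB97M-V/def2-TZVP//B3LYP-D3(BJ)/def2-SVP in the gas phase. The blind forecast of 22.0 kcal/mol for the barrier in electronic energy with zero-point energy above the separated molecules at ωB97M-V/def2-TZVP//B3LYP-D3(BJ)/def2-SVP in the gas phase came out 7.1 kcal/mol too high.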